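What could the forecaster see? It could see the structures as drawn, the bonds that change, the level, the medium and what was asked. The numbers of the calculation stayed hidden from it. The step in question is `O=c1o[cH:7][cH:3][cH:1][cH:8]1.CN(C)C(=O)[C:2]#[CH:5]>>CN(C)C(=O)[C:2]1=[CH:5][C@H:8]2C(=O)O[C@@H:7]1[CH:3]=[CH:1]2`. As drawn, from left to right, this step is a Diels-Alder reaction of a 2-pyrone with an alkyne. Partner A is `O=c1[cH:8][cH:1][cH:3][cH:7]o1`, which bears C1, C3, C7 and C8, and partner B is `[CH:5]#[C:2]C(=O)N(C)C`, which bears C2 and C5. In partner A, C7 is bonded to the ring oxygen and C8 to the ring carbonyl carbon. In partner B, C2 carries the dimethylamide group and C5 is the terminal carbon. Two bonds form, C8-C5 and C7-C2. Three things have to be known: the height of the barrier, the lengths of these two bonds at the saddle point, and the place of that saddle point between reactants and product.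

The forecaster reasoned that partner A would be a reluctant diene because its ring would have to give up delocalization. The forecaster judged the triple bond of partner B a poorer partner than an alkene. The forecaster assumed that a gas-phase free energy would carry the full cost of bringing two molecules together. The forecaster concluded that all of these costs would show in the barrier.

The forecaster argued that the two forming bonds should be unequal. The forecaster mistook C7 for the electron-rich end of the diene and C8 for the electron-poor end, whereas in a 2-pyrone it is the other way round. The terminal carbon C5 should be the more electrophilic end of partner B, while the amide-bearing C2 should be the less electrophilic end. The forecaster expected C8-C5 to be the shorter bond at the saddle point and C7-C2 the longer one. The forecaster thought that neither bond would be very short. The forecaster concluded that the transition state should stand roughly midway between reactants and product.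

How high is the climb, then, and what lies at its far side? Barriers are counted from the separated molecules; unless something else is named they are given in free energy (harmonic, 1 M), in the gas phase, at ωB97X-D/def2-SVP//B3LYP-D3(BJ)/def2-SVP. The overall balance of the step is a reaction energy in free energy (harmonic, 1 M) between the separate, relaxed molecules of the two sides at ωB97X-D/def2-SVP//B3LYP-D3(BJ)/def2-SVP in the gas phase that comes to -28.8 kcal/mol. And the barrier itself? With the saddle point and the minima on both sides kept as optimised at B3LYP-D3(BJ)/def2-SVP, the barrier in free energy (harmonic, 1 M) above the separated molecules in the gas phase comes to 26.4 kcal/mol at B3LYP-D3(BJ)/def2-SVP, 35.6 kcal/mol at B3LYP/6-31G(d), 31.4 kcal/mol at ωB97X-D/6-311+G(d,p), 32.8 kcal/mol at ωB97X-D/def2-TZVP and 29.7 kcal/mol at ωB97X-D/def2-SVP. The blind forecast of 35.0 kcal/mol for the barrier in free energy (harmonic, 1 M) above the separated molecules at ωB97X-D/def2-SVP//B3LYP-D3(BJ)/def2-SVP in the gas phase came out 5.3 kcal/mol too high.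

What does the saddle point look like? It has a single imaginary frequency of 489i cm-1. The optimised structure has C8-C5 measuring 2.18 Å at the transition state. The forecast of 2.15 Å for C8-C5 came out 0.03 Å too short, which counts as a hit. The second new bond appears as C7-C2 measuring 2.23 Å. The forecast of 2.35 Å for C7-C2 came out 0.12 Å too long, which counts as a hit. The yardstick for these distances is C8-C5 measuring 1.52 Å at the product end of the path and C7-C2 measuring 1.53 Å. In the motion across the saddle point, C8-C5 makes up 48% of the stretching of the two forming bonds in the imaginary mode, and C7-C2 makes up 52% of the stretching of the two forming bonds in the imaginary mode.

Charges are IAO charges and bond orders are Wiberg bond orders in the IAO basis, at B3LYP-D3(BJ)/def2-SVP. How far have the new bonds come? The calculation assigns C8-C5 with a bond order of 0.36 at the transition state, beside C7-C2 with a bond order of 0.31. Around the ring of partner A stand C1-C3 with a bond order of 1.45, C8-C1 with a bond order of 1.38 and C3-C7 with a bond order of 1.38. The triple bond of partner B appears as C5-C2 with a bond order of 2.41. Put as progress, C8-C5 has covered 36% of the way to its product bond order, and C7-C2 has covered 32% of the way to its product bond order. Is this one event along the path? Along the path the bonds change in one stage, with a synchronicity of 0.94 at the transition state. On average the two forming bonds stand at 34% of their change in bond order at the transition state. The blind forecast that the transition state would be central does not hold: this is an early transition state.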